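You asked: when `CN(C)C` meets `[Br:1][CH:9]1CCC[CH2:5]1`, what routes lie open, and how high is each?

Start with what the drawings show, and take the bromide first. It is a ring of five carbon atoms with one bromine on it. That bromine, Br1, sits on C9, which also carries one hydrogen. C9 has two ring neighbours, both methylene groups, and one of them is C5, which carries H5. The labelled drawing is `C1C[C@@H:9]([Br:1])[CH2:5]C1`. Now look at the partner, `C[N:2](C)C`. Its nitrogen, N2, carries three methyl groups and no hydrogen. N2 can reach for two atoms of the bromide: C9 itself, or H5 on the neighbouring carbon.

Each choice is one path. The anti elimination is written `C[N:2](C)C.C1C[C@@H:9]([Br:1])[CH2:5]C1>>C[NH+:2](C)C.[Br-:1].C1C[CH:9]=[CH:5]C1`. There the N2-H5 bond forms, the H5-C5 bond breaks, the C9-Br1 bond breaks, and C5-C9 rises to a double bond. Its product side holds `C1=CCCC1`, `C[NH+](C)C` and `[Br-]`. The substitution at a secondary carbon is written `C[N:2](C)C.C1CC[CH:9]([Br:1])C1>>C[N+:2](C)(C)[CH:9]1CCCC1.[Br-:1]`. Here the N2-C9 bond forms and the C9-Br1 bond breaks, and the nitrogen ends up on the ring in `C[N+:2](C)(C)[CH:9]1CCCC1`. The C9-Br1 bond is lost on both paths, and what N2 takes is where they part.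

From the structures alone, what might one guess? The forecaster reasoned that attack at C9 would push the three methyl groups on N2 against the two ring methylenes. The forecaster mistakenly thought that the ring would resist flattening at C9; in fact a cyclopentane carbon turns trigonal readily, as that eases eclipsing strain. The forecaster pictured the elimination differently: N2 would only have to reach H5, a small atom at the edge of the molecule. The forecaster expected the ring to let H5 and Br1 lie opposite each other with ease. The forecaster reasoned that the new double bond between C9 and C5 would sit comfortably in the ring. The forecaster judged that the methyl groups on N2 would penalise attack at carbon far more than attack at hydrogen. The forecaster expected that the anti elimination path would have the lower barrier, and it guessed the size of the gap as well.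

The level is ωB97M-V/def2-TZVP//B3LYP-D3(BJ)/ma-def2-SVP (with p functions on hydrogen) in a conductor-like polarizable continuum model of acetonitrile and the energies are given in electronic energy, unless something else is named; a barrier is counted from the separated molecules; the geometries were optimised in that medium too. As to the two barriers, the blind forecast that the anti elimination path would have the lower barrier does not hold: the barrier in electronic energy above the separated molecules at ωB97M-V/def2-TZVP//B3LYP-D3(BJ)/ma-def2-SVP (with p functions on hydrogen) in a conductor-like polarizable continuum model of acetonitrile on the anti elimination path, 18.1 kcal/mol, is higher than that on the substitution at a secondary carbon path, 11.9 kcal/mol. The blind forecast of 3.0 kcal/mol for the gap by which the anti elimination path would lie below the other, both barriers taken in electronic energy above the separated molecules at ωB97M-V/def2-TZVP//B3LYP-D3(BJ)/ma-def2-SVP (with p functions on hydrogen) in a conductor-like polarizable continuum model of acetonitrile, came out 9.2 kcal/mol too large.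

Now let us walk each path to its transition state, beginning with the bonds. By bond order is meant the Wiberg bond order in the IAO basis, at B3LYP-D3(BJ)/ma-def2-SVP (with p functions on hydrogen). Take the anti elimination first. The optimised structure has 1.63 Å for N2-H5 and 1.22 Å for H5-C5 and 2.71 Å for C9-Br1 at the transition state of the anti elimination path. Those are three lengths, and the next thing to ask is how far each bond has come. In the calculation, N2-H5 stands at 26% of its change in bond order, H5-C5 stands at 34% of its change in bond order and C9-Br1 stands at 66% of its change in bond order.

Turn now to the substitution, where the saddle point has 2.55 Å for N2-C9 and 2.59 Å for C9-Br1 at the transition state of the substitution at a secondary carbon path. How far have those two bonds come? N2-C9 stands at 20% of its change in bond order, and C9-Br1 stands at 52% of its change in bond order.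

With both saddle points in view, we can weigh the paths. The substitution at a secondary carbon path is favoured over the anti elimination path, of the paths computed. In numbers, the barrier in electronic energy above the separated molecules at ωB97M-V/def2-TZVP//B3LYP-D3(BJ)/ma-def2-SVP (with p functions on hydrogen) in a conductor-like polarizable continuum model of acetonitrile of the substitution at a secondary carbon path lies 6.2 kcal/mol below that of the anti elimination path.

What sets the two transition states apart? Begin with where each one stands on its own path. The transition state of the anti elimination path is central, and the transition state of the substitution at a secondary carbon path is early. Next, look inside each structure at how the changing bonds stand against one another. C9-Br1 is further along than N2-H5 at the transition state of the anti elimination path, and at the transition state of the anti elimination path, C9-Br1 is further along than H5-C5. For the other path, at the transition state of the substitution at a secondary carbon path, C9-Br1 is further along than N2-C9.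

Now the two product sides. The reaction energy in electronic energy between the separate, relaxed molecules of the two sides at ωB97M-V/def2-TZVP//B3LYP-D3(BJ)/ma-def2-SVP (with p functions on hydrogen) in a conductor-like polarizable continuum model of acetonitrile on the anti elimination path, -7.3 kcal/mol, is higher than that on the substitution at a secondary carbon path, -24.6 kcal/mol.

One further pair of barriers can stand beside all of these. The barrier in electronic energy above the separated molecules at B3LYP-D3(BJ)/ma-def2-SVP (with p functions on hydrogen) in a conductor-like polarizable continuum model of acetonitrile on the substitution at a secondary carbon path, 5.9 kcal/mol, is lower than that on the anti elimination path, 8.7 kcal/mol.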